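`CC(=O)c1ccc([C:2]([O:5][CH2:1][CH:6]=[CH2:3])=[NH:7])cc1`

Bonds to make and break in this step: N7-C3 has to form and O5-C1 has to break, reading left to right in `CC(=O)c1ccc([C:2]([O:5][CH2:1][CH:6]=[CH2:3])=[NH:7])cc1>>CC(=O)c1ccc([C:2](=[O:5])[NH:7][CH2:3][CH:6]=[CH2:1])cc1`. Going through the left side slowly: C2 carries the benzene ring, O5 and the imine nitrogen N7. O5 is joined to the methylene carbon C1, C1 to C6, and C6 to the end carbon C3 by the double bond. The acetyl group on the ring stands outside all of this, and none of its atoms carries a label.

Now the right side. C2-O5 rises to a double bond and N7-C2 drops to a single bond. In the three-carbon chain, C1-C6 rises to a double bond and C6-C3 drops to a single bond. So the nitrogen ends up on the opposite end of the chain from the carbon that O5 held.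

As drawn, from left to right, this step is a [3,3]-sigmatropic rearrangement of an allylic imidate to an amide (the Overman type).

The saddle point and the minima on both sides were optimised at B3LYP-D3(BJ)/def2-SVP. In that optimised saddle point the reacting atoms form a ring of six atoms, a chair. Every other level in these notes is a single point on those structures.

Questions to keep open: how high is the barrier where the geometry was found? How far does that number differ at the other levels, and what does the reaction energy come to at each?

The setting, unless another is named: electronic energy, B3LYP-D3(BJ)/def2-SVP, the gas phase, with a barrier measured from the reactant at its lowest located minimum.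

For the climb from `C=CCOC(=N)c1ccc(C(C)=O)cc1`, the calculation gives a barrier of 35.3 kcal/mol at B3LYP-D3(BJ)/def2-SVP in the gas phase, in electronic energy, above the reactant at its lowest located minimum. The end of the path at `C=CCNC(=O)c1ccc(C(C)=O)cc1` comes with a reaction energy of -19.9 kcal/mol at B3LYP-D3(BJ)/def2-SVP in the gas phase, in electronic energy, between the reactant and the product, each at its lowest located minimum.

Next up, the single point on the saddle point and the reactant yields a barrier of 38.1 kcal/mol at PBE0-D3(BJ)/def2-SVP//B3LYP-D3(BJ)/def2-SVP in the gas phase, in electronic energy, above the reactant at its lowest located minimum. Going from B3LYP-D3(BJ)/def2-SVP to PBE0-D3(BJ)/def2-SVP//B3LYP-D3(BJ)/def2-SVP, in electronic energy in the gas phase, raises the barrier, counted from the reactant at its lowest located minimum, by 2.8 kcal/mol. The product side there comes to a reaction energy of -21.2 kcal/mol at PBE0-D3(BJ)/def2-SVP//B3LYP-D3(BJ)/def2-SVP in the gas phase, in electronic energy, between the reactant and the product, each at its lowest located minimum.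

The remaining single points yield a barrier of 41.4 kcal/mol at M06-2X/6-31G(d)//B3LYP-D3(BJ)/def2-SVP in the gas phase, in electronic energy, above the reactant at its lowest located minimum. Going from B3LYP-D3(BJ)/def2-SVP to M06-2X/6-31G(d)//B3LYP-D3(BJ)/def2-SVP, in electronic energy in the gas phase, raises the barrier, counted from the reactant at its lowest located minimum, by 6.1 kcal/mol. For the product side, the same single points give a reaction energy of -16.5 kcal/mol at M06-2X/6-31G(d)//B3LYP-D3(BJ)/def2-SVP in the gas phase, in electronic energy, between the reactant and the product, each at its lowest located minimum.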